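Question: in `Cl[C:4]1=[CH:2]C[CH:7]=[CH:6]1.N#C[C:1]#[CH:8]>>N#C[C:1]1=[CH:8][C@H:7]2C[C@@H:2]1[C:4](Cl)=[CH:6]2`, which bonds change between which atoms, and what barrier does the step have?

In the diene `Cl[C:4]1=[CH:2]C[CH:7]=[CH:6]1`, a chlorine sits on C4, a hydrogen sits on each of C2, C6 and C7, and a methylene group links C2 to C7. In the alkyne `N#C[C:1]#[CH:8]`, the cyano group sits on C1 and a hydrogen on C8. As drawn, from left to right, this step is a Diels-Alder reaction with an alkyne as the dienophile.

The ring of the diene has five carbons: C2, C4, C6, C7 and the methylene carbon. Its two double bonds are C2-C4 and C6-C7, joined by the single bond C4-C6. The ends of the diene are therefore C2 and C7, and the chlorine stands on an inner carbon, C4, next to the end C2. The other inner carbon, C6, bears hydrogen.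

Two bonds form: C2-C1 and C7-C8. The carbon with the cyano group thus joins the diene end next to the carbon with the chlorine, and the alkyne carbon with the hydrogen joins the other end. C2-C4 drops to a single bond, and C6-C7 drops to a single bond. C4-C6 rises to a double bond. C1-C8, a triple bond in the alkyne, is a double bond in the product.

The product has a new ring of six carbons, C1, C8, C7, C6, C4 and C2, with the methylene carbon as a bridge between C2 and C7. C2 and C7 now each bear one hydrogen and three carbons, and the new double bond C4-C6 carries the chlorine on C4.

Barriers from the separated molecules, in electronic energy, in the gas phase, on geometries optimised at B3LYP-D3(BJ)/def2-SVP. This step's barrier is 18.8 kcal/mol at B3LYP/def2-SVP and 11.3 kcal/mol at B3LYP-D3(BJ)/def2-SVP: it moves by -7.5 kcal/mol. Its class, 78 steps computed alike, has a median of -8.5 kcal/mol for that change, with eight of ten from -9.8 kcal/mol to -7.3 kcal/mol: this step lies inside that span. Add the class's median to a barrier at B3LYP/def2-SVP: in eight of ten or more of these steps the sum lay within 1.3 kcal/mol of the barrier at B3LYP-D3(BJ)/def2-SVP; on a next step of the class allow for as much. This step's own sum, 10.3 kcal/mol, misses its barrier at B3LYP-D3(BJ)/def2-SVP by 1.0 kcal/mol: within the allowance.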